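A: Begin with what the forecaster could see. It had the two drawn structures, the list of bonds that change, the method and the medium. It had no energy, no distance and no frequency from the calculation.

B: And the structures themselves?

A: The reactant is `O=[c:2]1[nH][cH:5][cH:1][o:7]1`, a ring of five atoms in which C2 carries an outside oxygen and sits between the nitrogen and O7. The product is `O=[C:2]1N[C@@H:5]1[CH:1]=[O:7]`, a ring of three atoms made of C2, the nitrogen and C5, with a formyl group on C5.

B: So the ring contracts. Which bonds have to change?

A: C2-C5 forms and C2-O7 breaks. C1-O7 rises to a double bond, and O7 ends as the aldehyde oxygen. C1-C5 drops to a single bond. The reacting atoms C2, C5, C1 and O7 make a ring of four.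

B: How did the forecaster reason from there?

A: The forecaster reasoned that the reactant is well stabilised by delocalisation in its ring. The forecaster judged that the small ring of the product would be costly and that the new aldehyde would not make up for it. It expected a transition state lying close to the product, a late one.

B: And the distances?

A: The forecaster pictured the new C2-C5 contact as already drawn in toward a bond. It expected C2-O7 to be stretched but still within reach of O7. The forecaster argued that the saddle point should pay for the loss of the reactant's stabilisation and for the bent geometry at the migrating carbon, so the barrier should be very high.

B: Then the geometry of the saddle point. What does the calculation give?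

A: It gives 2.14 Å for C2-C5 and 2.40 Å for C2-O7 at the transition state. For reference, it gives C2-O7 measuring 1.38 Å at the reactant end of the path and C2-C5 measuring 1.51 Å at the product end of the path.

B: How far has each bond changed there? I need to know what is being counted.

A: A word on terms: by bond order is meant the Wiberg bond order in the IAO basis, by charge the IAO charge, at B3LYP-D3(BJ)/def2-SVP. The calculation finds that C2-O7 has made 90% of its change in bond order at the transition state, whereas C2-C5 has made 19% of its change in bond order.

B: And averaged?

A: By the same count, the two forming and breaking bonds have made 55% of their change in bond order on average. As for the sequence, along the path C2-C5 lags behind C2-O7, and the path has a single stage.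

B: Does the motion at the saddle point show the same two bonds?

A: The calculation gives a single imaginary frequency of 232i cm-1, and in it C2-O7 makes up 85% of the stretching of the two forming and breaking bonds in the imaginary mode.

B: Where does the charge sit while C2 is between its two partners?

A: On the oxygen the calculation gives -0.29 e on O7 at the reactant end of the path and -0.52 e on O7 at the transition state. On the carbon that receives C2 it gives -0.11 e on C5 at the reactant end of the path and -0.30 e on C5 at the transition state.

B: Now the energy. Counted how?

A: The convention: what follows is electronic energy at ωB97M-V/def2-TZVP on geometries from B3LYP-D3(BJ)/def2-SVP in the gas phase wherever nothing else is named, with each barrier counted from the minimum at the reactant end of the path. The calculation gives a barrier of 63.0 kcal/mol in electronic energy above the minimum at the reactant end of the path at ωB97M-V/def2-TZVP//B3LYP-D3(BJ)/def2-SVP in the gas phase. For the whole step it gives a reaction energy of 42.5 kcal/mol in electronic energy between the minima at the two ends of the path at ωB97M-V/def2-TZVP//B3LYP-D3(BJ)/def2-SVP in the gas phase.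

B: Then the verdicts, one by one. The barrier?

A: On the barrier, the blind forecast of 65.0 kcal/mol for the barrier in electronic energy above the minimum at the reactant end of the path at ωB97M-V/def2-TZVP//B3LYP-D3(BJ)/def2-SVP in the gas phase came out 2.0 kcal/mol too high, which counts as a hit.

B: The place of the saddle point on the path?

A: On that, the blind forecast that the transition state would be late does not hold: the saddle point is central.

B: The forming bond?

A: For that distance, the blind forecast of 1.80 Å for C2-C5 at the transition state came out 0.34 Å too short.

B: And the breaking one?

A: There, the forecast of 2.00 Å for C2-O7 came out 0.40 Å too short.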